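`c1ccc([N+:2](=[CH2:3])[O-:9])cc1.CC/[CH:5]=[CH:4]/C=O>>CC[C@H:5]1[O:9][N:2](c2ccccc2)[CH2:3][C@@H:4]1C=O`

`C1CC1[N+:2](=[CH2:3])[O-:9].CC/[CH:5]=[CH:4]/C=O>>CC[C@@H:5]1[O:9][N:2](C2CC2)[CH2:3][C@H:4]1C=O`

Each of the two reactions drawn here, read from left to right, is a 1,3-dipolar cycloaddition of a nitrone to an alkene.

The single change between the two structures is the group on N2: the phenyl member carries a phenyl ring there, and the cyclopropyl member carries a cyclopropyl ring. In each nitrone, N2 is the middle atom of the chain C3-N2-O9. It is double-bonded to the methylene carbon C3 and single-bonded to O9, with a formal positive charge on N2 and a formal negative charge on O9. The alkene partner is the same molecule in both members, an unsaturated aldehyde: C4 bears the formyl group, C5 bears the ethyl group, and the two carbons are joined by the double bond C4-C5. In both members two bonds form, C3-C4 and O9-C5, and no bond breaks. C3-N2 drops to a single bond, and C4-C5 drops to a single bond. The varied group therefore stands directly on an atom that gains neither new bond, but N2 is next to C3 and O9, which each gain one. Each product is an isoxazolidine, a five-membered ring of O9, N2, C3, C4 and C5. In this ring, C5 carries the ethyl group, C4 carries the formyl group, C3 is a methylene link between N2 and C4, and N2 keeps its phenyl or cyclopropyl group.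

One set of geometries, from the gas phase, serves both media; gaps of 1.0 kcal/mol or less are left uncalled; the kind of energy and the level stay the same throughout: electronic energy, at B3LYP-D3(BJ)/def2-SVP; the zero of both barriers is the separated molecules. In the gas phase the barrier is 2.0 kcal/mol for the phenyl member and 8.6 kcal/mol for the cyclopropyl member: the two lie 6.6 kcal/mol apart, and the phenyl member has the lower barrier. The phenyl member comes to a barrier of 3.3 kcal/mol in a conductor-like polarizable continuum model of toluene, the cyclopropyl member to one of 9.4 kcal/mol: the phenyl member has the lower barrier, by 6.1 kcal/mol. The phenyl member's barrier moves by +1.3 kcal/mol from the gas phase to the conductor-like model of toluene, the cyclopropyl member's by +0.8 kcal/mol: the gap (the cyclopropyl member's barrier less the phenyl member's) goes from +6.6 kcal/mol to +6.1 kcal/mol and so moves by 0.5 kcal/mol. For the 211 pairs counted in this class, which 286 reactions make up, by size, the median move is 1.6 kcal/mol for a barrier and 0.3 kcal/mol for a gap, and eight gaps of ten move by 0.5 kcal/mol or less; 136 of the pairs have a gap that is called in the gas phase: in the conductor-like model of toluene the order is kept in 125 of these, turned round in none and too close to call in 11; this pair is one of those counted. Turning to a further pair of the class, the gap in the gas phase carries over to the conductor-like model of toluene as it is, within 0.5 kcal/mol in eight cases of ten; the barriers themselves move at least twice as far: 1.6 kcal/mol in the median against 0.3 kcal/mol; these numbers leave aside how near the continuum model comes to the truth. The gap of this pair moves by 0.5 kcal/mol, which lies within the 0.5 kcal/mol that covers eight cases of ten; and the order stands: the lower barrier is the phenyl member's in the gas phase and in the conductor-like model of toluene.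

How often such an estimate holds was counted on some computed cases of the class; for further cases it may hold less often.

Each member's transition state is the exo one; the endo paths are not compared here.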